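I look at the two drawings, `[N-:1]=[N+:7]=[CH:5][C:4](=O)[CH2:8]c1ncco1` and `[N-:1]=[N+:7]=[CH:5][C:4](=O)[CH2:8]C1OCCO1`. Both carry the same chain. C4 is the carbonyl carbon. On one side it holds C5, the diazo carbon, with N7 and N1 attached. On the other side it holds the methylene carbon C8. The reaction is `O=[C:4]([CH:5]=[N+:7]=[N-:1])[CH2:8]c1ncco1>>[N:1]#[N:7].O=[C:4]=[CH:5][CH2:8]c1ncco1`. C8-C4 breaks. C8-C5 forms. C5-N7 breaks. So C8 moves from C4 to C5, and N7 and N1 leave as dinitrogen.

What differs between the two? One group, on C8. In one member it is oxazol-2-yl, in the other a dioxolane ring. C8 belongs to C8-C4, which breaks, and to C8-C5, which forms, so the group sits on a reacting atom.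

What would one expect from the structures alone? The forecaster reasoned that C8 would carry some positive character as it migrated. It reasoned that groups giving density to C8 should ease the shift and that groups withdrawing it should hinder the shift. The forecaster expected the two oxygens of the dioxolane ring to pull sigma density out of C8, with no pi system to compensate. The forecaster expected the pi system of the oxazol-2-yl ring to give a benzyl-like stabilisation of that positive character. The forecaster expected the oxazol-2-yl member to have the lower barrier, and it guessed a definite gap between the two.

Unless something else is named, an energy here is an electronic energy at ωB97M-V/def2-TZVP on geometries from B3LYP-D3(BJ)/def2-SVP in the gas phase, and a barrier is counted from the reactant at its lowest located minimum. The blind forecast that the oxazol-2-yl member would have the lower barrier does not hold: the barrier in electronic energy above the reactant at its lowest located minimum at ωB97M-V/def2-TZVP//B3LYP-D3(BJ)/def2-SVP in the gas phase for the 1,3-dioxolan-2-yl member, 32.4 kcal/mol, is lower than that for the oxazol-2-yl member, 35.4 kcal/mol. For the size of the gap, the blind forecast of 1.5 kcal/mol for the gap by which the oxazol-2-yl member would lie below the other, both barriers taken in electronic energy above the reactant at its lowest located minimum at ωB97M-V/def2-TZVP//B3LYP-D3(BJ)/def2-SVP in the gas phase, came out 4.5 kcal/mol too large.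

Member against member, the barrier in electronic energy above the reactant at its lowest located minimum at ωB97M-V/def2-TZVP//B3LYP-D3(BJ)/def2-SVP in the gas phase of the oxazol-2-yl member lies 3.0 kcal/mol above that of the 1,3-dioxolan-2-yl member.

Now the transition states, one member at a time. The charges are IAO charges and the bond orders are of Wiberg's kind, in the IAO basis, at B3LYP-D3(BJ)/def2-SVP. I begin at C8, where the group sits. In the oxazol-2-yl member I ask how C8-C4 and C8-C5 stand to each other. At the transition state of the oxazol-2-yl member, C8-C4 and C8-C5 are about equally far along. I bring in C5-N7 for that member. At the transition state of the oxazol-2-yl member, C5-N7 is further along than C8-C5. At the transition state of the oxazol-2-yl member, C5-N7 is further along than C8-C4.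

Now the other member, with C5-N7 as my yardstick. At the transition state of the 1,3-dioxolan-2-yl member, C8-C5 is less advanced than C5-N7. At the transition state of the 1,3-dioxolan-2-yl member, C5-N7 is further along than C8-C4.

I lay the two members over each other, bond by bond and atom by atom. The two members are about the same in the share of its change in bond order that C8-C5 has made, the share of its change in bond order that C8-C4 has made, the share of its change in bond order that C5-N7 has made, the charge on C8, the charge on C4, the charge on C5 and the charge on N7, all at the transition state. As for the position along the path, the transition state is central in both members.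

Now where the step ends. The reaction energy in electronic energy between the separate, relaxed molecules of the two sides at ωB97M-V/def2-TZVP//B3LYP-D3(BJ)/def2-SVP in the gas phase for the oxazol-2-yl member, -32.2 kcal/mol, is higher than that for the 1,3-dioxolan-2-yl member, -35.3 kcal/mol.

One final pair of barriers goes beside the first: the barrier in electronic energy above the reactant at its lowest located minimum at B3LYP-D3(BJ)/def2-SVP in the gas phase for the oxazol-2-yl member, 45.8 kcal/mol, is higher than that for the 1,3-dioxolan-2-yl member, 44.4 kcal/mol.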